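`Clc1ccc([N:9]=[N+:7]=[N-:6])cc1.C[C:2](C)=[CH2:8]`

The bonds to settle are N9-C8, N6-C2, N9-N7 and C8-C2, all labelled in `Clc1ccc([N:9]=[N+:7]=[N-:6])cc1.C[C:2](C)=[CH2:8]>>C[C:2]1(C)[N:6]=[N:7][N:9](c2ccc(Cl)cc2)[CH2:8]1`. As drawn, from left to right, this step is a 1,3-dipolar cycloaddition of an azide to an alkene. The azide is para-chlorophenyl azide: a benzene ring with chlorine on one carbon and, on the carbon opposite, the chain of three nitrogens. N9 is the nitrogen bonded to the ring, N7 is the middle nitrogen with a formal positive charge, and N6 is the terminal nitrogen with a formal negative charge. The alkene is isobutene. C2 carries two methyl groups, C8 is a methylene end with two hydrogens, and the two carbons are joined by the double bond C8-C2. Now the changes. N9-C8 forms, joining the nitrogen that bears the aryl group to the methylene end. N6-C2 forms, joining the terminal nitrogen to the carbon with the two methyl groups. C8-C2 drops to a single bond. N9-N7 drops to a single bond. N6-N7 is drawn as a double bond on both sides of the arrow. No bond breaks outright in this step. At the saddle point the reacting atoms N9, N7, N6, C2 and C8 form a ring of five atoms. The product is a triazoline, and what is new in it is a ring of five atoms, three nitrogens in a row closed by two carbons. N9 now bears the aryl group and C8, while C2 bears its two methyl groups and N6. The product as drawn is neutral at every atom. Both barriers are electronic energies in the gas phase, counted from the separated molecules, on geometries from B3LYP-D3(BJ)/def2-SVP. This step's barrier is 14.9 kcal/mol at B3LYP-D3(BJ)/def2-SVP and 18.5 kcal/mol at B3LYP-D3(BJ)/def2-TZVP: it moves by +3.6 kcal/mol. In its class, 443 steps computed alike, the same change comes to +4.2 kcal/mol in the median and to between +3.4 kcal/mol and +5.3 kcal/mol in eight of ten: this step lies inside that span. A next step of this class computed alike: its barrier at B3LYP-D3(BJ)/def2-SVP plus the class's median, give or take 1.1 kcal/mol, is what to expect at B3LYP-D3(BJ)/def2-TZVP: it held in eight of ten or more of these steps. Held against this step: the sum, 19.1 kcal/mol, lies 0.6 kcal/mol from the barrier at B3LYP-D3(BJ)/def2-TZVP, 18.5 kcal/mol: inside the allowance.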